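Student: Take `C/[CH:6]=[CH:5]/[CH2:3][O:1]/[CH:7]=[CH:9]/c1cccc(F)c1>>C[C@@H:6]([CH:5]=[CH2:3])[C@@H:9](c1cccc(F)c1)[CH:7]=[O:1]`: how high is its barrier, and what does its transition state look like?

Tutor: The forecaster thought that the aryl group on C9 and the methyl group on C6 would matter, since both should stand on the carbons that would form the new bond. Let us read the drawing with that thought in mind.

As drawn, from left to right, this step is a Claisen-type [3,3]-sigmatropic rearrangement of an allyl vinyl or allyl aryl ether, sulfide or amine.

In the reactant, O1 is bonded to C3 and to C7, C7 is double-bonded to C9, C5 is double-bonded to C6, and C3 links O1 to C5. C9-C6 forms and O1-C3 breaks. In the same step C7-O1 rises to a double bond and C3-C5 rises to a double bond. C9-C7 drops to a single bond, and C5-C6 drops to a single bond.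

Now follow the reasoning from those structures. The forecaster reasoned that the two groups would spread the partial radical character of a transition state dominated by bond breaking. It reasoned that this would push the transition state toward the dissociative side, with O1-C3 stretched and the C9-C6 contact still long. Those two expected distances came from this picture of a loose saddle point. The forecaster expected conjugation of the aryl ring to bring the barrier down from that of the bare parent system. It expected the methyl group to add a smaller stabilisation of the same kind. The forecaster argued that the strong new carbonyl double bond would make the step substantially exothermic, so the transition state should not lie late. The forecaster concluded that the transition state would be central.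

With that forecast in hand, we can turn to the calculation and take one item at a time. The level is ωB97M-V/def2-TZVP//B3LYP-D3(BJ)/def2-SVP in the gas phase, the energies are given in electronic energy and a barrier is counted from the minimum at the reactant end of the path, unless something else is named.

The calculation gives a 29.6 kcal/mol barrier in electronic energy above the minimum at the reactant end of the path at ωB97M-V/def2-TZVP//B3LYP-D3(BJ)/def2-SVP in the gas phase.

The blind forecast of 26.0 kcal/mol for the barrier in electronic energy above the minimum at the reactant end of the path at ωB97M-V/def2-TZVP//B3LYP-D3(BJ)/def2-SVP in the gas phase lies 3.6 kcal/mol under the calculated value.

The same path carries a reaction energy of -13.8 kcal/mol in electronic energy between the minima at the two ends of the path at ωB97M-V/def2-TZVP//B3LYP-D3(BJ)/def2-SVP in the gas phase.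

Next comes the geometry, starting with the bond that breaks. The optimised reactant has O1-C3 measuring 1.43 Å at the reactant end of the path. The saddle point has O1-C3 measuring 2.03 Å at the transition state.

The forecast of 2.00 Å for O1-C3 is 0.03 Å shorter than the calculated value and counts as a hit.

For the new bond, the optimised saddle point shows C9-C6 measuring 2.44 Å.

The forecast of 2.35 Å for C9-C6 is 0.09 Å shorter than the calculated value and counts as a hit.

The other end of the path has C9-C6 measuring 1.55 Å at the product end of the path.

The saddle point is a chair: the six atoms of the ring in which the bonds form and break lie roughly as in the chair form of cyclohexane. It has a single imaginary frequency of 351i cm-1. Of the stretching of the two forming and breaking bonds in the imaginary mode, O1-C3 makes up 64%.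

To see how far each bond has come, we need one more convention: bond orders are Wiberg bond orders in the IAO basis and charges are IAO charges, at B3LYP-D3(BJ)/def2-SVP. The oxygen end of the allyl unit is a good place to begin. O1 carries -0.32 e on O1 at the reactant end of the path and -0.42 e on O1 at the transition state. Its old partner C3 carries -0.04 e on C3 at the reactant end of the path and -0.14 e on C3 at the transition state.

Now look at the bonds themselves. The saddle point has O1-C3 with a bond order of 0.34 and C9-C6 with a bond order of 0.26. The stretch from O1 through C7 to C9 shows C7-O1 with a bond order of 1.47 and C9-C7 with a bond order of 1.41. The stretch from C3 through C5 to C6 shows C3-C5 with a bond order of 1.45 and C5-C6 with a bond order of 1.49.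

Turning those orders into progress, O1-C3 has covered 63% of the way to its product bond order, and C9-C6 has covered 27% of the way to its product bond order. Along the path the bonds change in one stage, and along the path C9-C6 lags behind O1-C3. The two forming and breaking bonds have made 45% of their change in bond order on average at the transition state, and the calculation has a synchronicity of 0.60 at the transition state.

Where on the path does that put the saddle point? The blind forecast that the transition state would be central holds: the transition state is central.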